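Look at what sits on and next to the reacting atoms in `COC(=O)[C:7]1=[C:6](Br)[C@@H:5]2CC[C@H:9]1[C:1]2=[O:3]>>COC(=O)[C:7]1=[CH:9]CC[CH:5]=[C:6]1Br.[C-:1]#[O+:3]`. The step drawn here, read from left to right, is a cheletropic loss of carbon monoxide from a cyclic ketone to a diene. So what carries what in the ketone? C1 is the carbonyl carbon, with O3 as its oxygen, and it forms a one-atom bridge between C5 and C9. Each of those two bridgeheads carries one hydrogen. C6 carries the bromine, C7 carries the methyl ester group, and a double bond joins C6 to C7. C5 is bonded to C6, and C9 to C7. Two methylene groups form the remaining link between the bridgeheads. Which bonds change? C5-C1 and C9-C1 break, and C1 leaves with O3 as carbon monoxide, drawn with a triple C1-O3 bond, a negative charge on C1 and a positive charge on O3. In the ring, C5-C6 rises to a double bond, C7-C9 rises to a double bond, and C6-C7 drops to a single bond. The diene `COC(=O)C1=CCCC=C1Br` is a six-membered ring. A barrier is counted from the reactant at its lowest located minimum; nothing was optimised in a solvent model: the gas-phase geometries are kept, and the energy in such a model is computed on them as they are; the barriers told here are electronic energies, all at B3LYP-D3(BJ)/def2-SVP. This step's barrier is 35.4 kcal/mol in the gas phase and 36.0 kcal/mol in a conductor-like polarizable continuum model of toluene, and the shift is +0.6 kcal/mol. Among the steps counted for the class, 453 in all, a median shift of +1.1 kcal/mol is found, and a span of +0.6 kcal/mol to +1.4 kcal/mol for eight of ten; this step belongs to those counted and lies at the lower edge of that span. Should a further step of the class come up, add 1.1 kcal/mol to its barrier in the gas phase to estimate the one in the conductor-like model of toluene; the margin that goes with the estimate is 0.5 kcal/mol (so far does the span reach from its median); what the margin covers is the shift's spread among the counted steps, not a model's error. Worked through for this step, 35.4 kcal/mol plus 1.1 kcal/mol equals 36.5 kcal/mol; computed in the conductor-like model of toluene, the barrier is 36.0 kcal/mol, so that 0.5 kcal/mol lies between the two, inside the margin; the barrier in the gas phase, left as it is, lies 0.6 kcal/mol from the value computed in the conductor-like model of toluene.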